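Of the two new bonds that this step has to make, which has come further at the transition state, and how high does that transition state stand? The reaction as drawn is `Fc1ccc([N:9]=[N+:7]=[N-:8])cc1.O=[N+]([O-])c1ccc([N:5]=[C:2]=O)cc1>>O=[N+]([O-])c1ccc(-[n:5]2[n:8][n:7][n:9](-c3ccc(F)cc3)[c:2]2=O)cc1`. As drawn, from left to right, this step is a 1,3-dipolar cycloaddition of an organic azide to an isocyanate. Partner A is `[N-:8]=[N+:7]=[N:9]c1ccc(F)cc1`, which bears N7, N8 and N9, and partner B is `O=[C:2]=[N:5]c1ccc([N+](=O)[O-])cc1`, which bears C2 and N5.

Read from the drawing, N9 is the azide nitrogen that carries the fluorophenyl group, N7 is the central nitrogen and N8 the terminal one. On partner B, C2 is the carbon of the isocyanate, with its oxygen attached, and N5 is the nitrogen that carries the nitrophenyl group. Two bonds form, N9-C2 and N8-N5, and they close a ring of five atoms: N5, N8, N7, N9 and C2. In the same step N9-N7 drops to a single bond and C2-N5 drops to a single bond. The oxygen stays on C2 as the carbonyl group of the ring, and each aryl group stays on its nitrogen, so the two substituents end up on the two ring nitrogens that flank C2.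

Several questions stand open. How long are the two new bonds at the saddle point? Does one of them run ahead of the other? Which partner gives electrons as the two meet?

The optimised saddle point, with a single imaginary frequency of 405i cm-1, has N9-C2 at 1.82 Å and N8-N5 at 2.26 Å at the transition state. The product end of the path has N9-C2 at 1.40 Å at the product end of the path and N8-N5 at 1.36 Å. A second measure comes in here: by bond order is meant the Wiberg bond order in the IAO basis, by charge the IAO charge, at B3LYP-D3(BJ)/def2-SVP. The transition state carries an N9-C2 bond order of 0.48 at the transition state beside an N8-N5 bond order of 0.23. N9-C2 has covered 44% of the way to its product bond order, and N8-N5 has covered 20% of the way to its product bond order. N9-C2 is further along than N8-N5 at the transition state. The step has a synchronicity of 0.63 at the transition state.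

What of the bonds that the partners bring along? The saddle point holds an N9-N7 bond order of 1.36 at the transition state, an N7-N8 bond order of 2.23 and a C2-N5 bond order of 1.59.

Where between reactant and product does this point lie? Along the path the bonds change in one stage, and the saddle point is early.

Now the flow of electrons. Partner A has given up 0.25 e of charge at the transition state, and partner B has taken up 0.25 e of charge at the transition state. Then the frontier orbitals. The gap from the HOMO of partner A to the LUMO of partner B at B3LYP-D3(BJ)/def2-SVP, 3.6 eV, is smaller than the gap from the HOMO of partner B to the LUMO of partner A at B3LYP-D3(BJ)/def2-SVP, 6.2 eV.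

How high is the climb to this saddle point? The level is ωB97M-V/def2-TZVP//B3LYP-D3(BJ)/def2-SVP in the gas phase, the energies are given in electronic energy and a barrier is counted from the separated molecules, unless something else is named. The calculation gives a barrier that comes to 23.6 kcal/mol above the separated molecules, in electronic energy at ωB97M-V/def2-TZVP//B3LYP-D3(BJ)/def2-SVP in the gas phase. And where does the step end? It ends with a -28.2 kcal/mol reaction energy between the separate, relaxed molecules of the two sides, in electronic energy at ωB97M-V/def2-TZVP//B3LYP-D3(BJ)/def2-SVP in the gas phase.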